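Two bonds have to be made in `Br[C:1]([CH:2]=[CH2:5])=[CH2:8].C/[N:6]=[CH:3]/c1cccnc1>>C[N:6]1[CH2:5][CH:2]=[C:1](Br)[CH2:8][C@@H:3]1c1cccnc1`: C8-C3 forms and C5-N6 forms. No atom loses a neighbour outright. Three drawn double bonds give way instead: C8-C1 drops to a single bond, C2-C5 drops to a single bond, and C3-N6 drops to a single bond. Between the old double bonds of the first molecule, C1-C2 rises to a double bond.

As drawn, from left to right, this step is a hetero-Diels-Alder reaction of a diene with a heterodienophile.

What does the new ring contain? The product has a six-membered ring of N6, C5, C2, C1, C8 and C3. Bromine sits on C1, the methyl group on N6 and the pyridine ring on C3, which is drawn as a stereocentre.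

What shape do the reacting atoms take on the way there? The saddle point and the minima on both sides were optimised at B3LYP-D3(BJ)/def2-SVP. At the saddle point the reacting atoms form a ring of six atoms, and its shape is exo.

How high is that saddle point, and what number belongs to each level on these same structures? Energies are given in electronic energy at B3LYP-D3(BJ)/def2-SVP in the gas phase and a barrier is counted from the separated molecules, unless something else is named. The geometry's own level gives a 14.3 kcal/mol barrier above the separated molecules, in electronic energy at B3LYP-D3(BJ)/def2-SVP in the gas phase.

A single point with the other split-valence basis set comes to a 14.3 kcal/mol barrier above the separated molecules, in electronic energy at B3LYP-D3(BJ)/6-31G(d)//B3LYP-D3(BJ)/def2-SVP in the gas phase. Next, a single point with another functional on the original basis set comes to a 17.7 kcal/mol barrier above the separated molecules, in electronic energy at ωB97X-D/def2-SVP//B3LYP-D3(BJ)/def2-SVP in the gas phase. That functional with the remaining basis set comes to a 21.0 kcal/mol barrier above the separated molecules, in electronic energy at ωB97X-D/def2-TZVP//B3LYP-D3(BJ)/def2-SVP in the gas phase.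

What about the two ends of the path, the starting molecules and the ring? The geometry's own level puts them at a -31.9 kcal/mol reaction energy between the separate, relaxed molecules of the two sides, in electronic energy at B3LYP-D3(BJ)/def2-SVP in the gas phase. The first single point supplies a -31.4 kcal/mol reaction energy between the separate, relaxed molecules of the two sides, in electronic energy at B3LYP-D3(BJ)/6-31G(d)//B3LYP-D3(BJ)/def2-SVP in the gas phase. The second supplies a -40.0 kcal/mol reaction energy between the separate, relaxed molecules of the two sides, in electronic energy at ωB97X-D/def2-SVP//B3LYP-D3(BJ)/def2-SVP in the gas phase. The third supplies a -33.2 kcal/mol reaction energy between the separate, relaxed molecules of the two sides, in electronic energy at ωB97X-D/def2-TZVP//B3LYP-D3(BJ)/def2-SVP in the gas phase.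

How far does each barrier stand from the one at the geometry's own level? Take the single points in the same order. For the first, from B3LYP-D3(BJ)/def2-SVP to B3LYP-D3(BJ)/6-31G(d)//B3LYP-D3(BJ)/def2-SVP the barrier, counted from the separated molecules, moves by 0.0 kcal/mol: the two values count as about the same; both barriers are in electronic energy in the gas phase. For the second, with B3LYP-D3(BJ)/def2-SVP as the reference, ωB97X-D/def2-SVP//B3LYP-D3(BJ)/def2-SVP gives a barrier, counted from the separated molecules, that is 3.4 kcal/mol higher, in electronic energy in the gas phase. For the third, with B3LYP-D3(BJ)/def2-SVP as the reference, ωB97X-D/def2-TZVP//B3LYP-D3(BJ)/def2-SVP gives a barrier, counted from the separated molecules, that is 6.7 kcal/mol higher, in electronic energy in the gas phase.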